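In the step `CC[C:6]1=[C:3](C#N)[C@@H:2]2O[C@H:5]1[CH:4]=[CH:1]2>>CC[C:6]#[C:3]C#N.o1[cH:2][cH:1][cH:4][cH:5]1`, an ethyl group sits on C6 and a cyano group on C3, and a double bond joins these two carbons. As drawn, from left to right, this step is a retro-Diels-Alder loss of an alkyne from a 7-oxanorbornadiene to a furan. The reactant `CC[C:6]1=[C:3](C#N)[C@@H:2]2O[C@H:5]1[CH:4]=[CH:1]2` is a bicycle with C2 and C5 as its bridgeheads, each bearing one hydrogen. An oxygen atom bridges C2 and C5 directly; C3 and C6 form a two-carbon bridge between them, and C1 and C4 form another, these two carbons each bearing one hydrogen and sharing a double bond. The product side holds two molecules. One is the alkyne `CC[C:6]#[C:3]C#N`, in which a triple bond joins C6 and C3. The other is the furan `o1[cH:2][cH:1][cH:4][cH:5]1`, a five-membered ring of one oxygen and four carbons. C2-C3 breaks and C5-C6 breaks, and these are the two bonds that tie the substituted bridge to the bridgeheads. No new bond joins two atoms that are apart in the reactant. C2-C1 rises to a double bond, C4-C5 rises to a double bond, and C1-C4 drops to a single bond. By reaction energy is meant the difference between the separate, relaxed molecules of the two sides; electronic energies in the gas phase are used throughout; only the level of the energy changes: the geometries are those of B3LYP-D3(BJ)/def2-SVP. The reaction energy of this step is 10.9 kcal/mol at M06-2X/def2-TZVP, 16.2 kcal/mol at ωB97M-V/def2-TZVP: the reaction energy shifts by +5.3 kcal/mol. For this class (242 counted steps), the median shift is +4.5 kcal/mol, with eight of ten between +3.7 kcal/mol and +5.5 kcal/mol; among those counted, this step lies inside that span. As to a further step of the class, its reaction energy at M06-2X/def2-TZVP plus 4.5 kcal/mol stands for the one at ωB97M-V/def2-TZVP, give or take 1.0 kcal/mol, that span's farthest reach from its median; the margin tells how well the one level can stand in for the other in this class, not how accurate either is. Worked on this step, 10.9 kcal/mol plus 4.5 kcal/mol makes 15.4 kcal/mol, against 16.2 kcal/mol at ωB97M-V/def2-TZVP, a gap of 0.8 kcal/mol, inside the margin.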